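`[H]/[N:1]=[C:7]1\[NH:6]NC=C[CH2:5]1`

Bonds made and broken: C5-N1 forms and C5-C7 breaks. That is the whole skeleton change in `[H]/[N:1]=[C:7]1\[NH:6]NC=C[CH2:5]1>>C1=C[CH2:5][NH:1][C-:7]=[NH+:6]N1`.

Reading the reactant `[H]/[N:1]=[C:7]1\[NH:6]NC=C[CH2:5]1`: C7 is a ring carbon that carries the imine nitrogen N1 outside the ring, and inside the ring it is joined to N6 on one side and to the methylene carbon C5 on the other. In the product `C1=C[CH2:5][NH:1][C-:7]=[NH+:6]N1` C5 has left C7 and sits on N1. N1 is still attached to C7, so N1 now lies between C5 and C7 and belongs to the ring. The six-membered ring has become a seven-membered one. As drawn, C7 in the product has only two neighbours and a formal negative charge, and N6 has a formal positive charge. C7-N1 drops to a single bond, and N6-C7 rises to a double bond.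

At the saddle point the reacting atoms C5, C7 and N1 form a ring of three atoms: the methylene carbon passes from one end of the C7-N1 bond to the other.

The saddle point and the minima on both sides were optimised at B3LYP-D3(BJ)/def2-SVP; the other levels are single points on those geometries. Convention for these notes: energies are given in electronic energy at B3LYP-D3(BJ)/def2-SVP in the gas phase, unless something else is named, and a barrier is counted from the minimum at the reactant end of the path.

Questions for myself. How much does the barrier move when the dispersion term is taken away? How much when I go to each of the two other levels? And what does each level give for the cost of the product?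

Shifts, starting with the dispersion term: at B3LYP-D3(BJ)/def2-SVP, in electronic energy, the D3(BJ) dispersion term moves the barrier, counted from the minimum at the reactant end of the path, by 0.9 kcal/mol, which counts as about the same. Next level: in electronic energy in the gas phase, the change from B3LYP-D3(BJ)/def2-SVP to M06-2X/def2-TZVP//B3LYP-D3(BJ)/def2-SVP lowers the barrier, counted from the minimum at the reactant end of the path, by 1.2 kcal/mol. Then the remaining one: in electronic energy in the gas phase, the change from B3LYP-D3(BJ)/def2-SVP to ωB97M-V/def2-TZVP//B3LYP-D3(BJ)/def2-SVP lowers the barrier, counted from the minimum at the reactant end of the path, by 2.2 kcal/mol.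

Now the barriers themselves, as the calculation gives them: the barrier in electronic energy above the minimum at the reactant end of the path in the gas phase, always with the saddle point and the minima on both sides as optimised at B3LYP-D3(BJ)/def2-SVP, comes to 95.0 kcal/mol at B3LYP-D3(BJ)/def2-SVP, 96.0 kcal/mol at B3LYP/def2-SVP, 93.8 kcal/mol at M06-2X/def2-TZVP and 92.8 kcal/mol at ωB97M-V/def2-TZVP.

Reaction energies, same order of levels. At the geometry's own level the calculation gives a reaction energy in electronic energy between the minima at the two ends of the path at B3LYP-D3(BJ)/def2-SVP in the gas phase that comes to 52.3 kcal/mol. Leaving out the dispersion term gives a reaction energy in electronic energy between the minima at the two ends of the path at B3LYP/def2-SVP//B3LYP-D3(BJ)/def2-SVP in the gas phase that comes to 53.0 kcal/mol. Next the calculation gives a reaction energy in electronic energy between the minima at the two ends of the path at M06-2X/def2-TZVP//B3LYP-D3(BJ)/def2-SVP in the gas phase that comes to 51.2 kcal/mol. The remaining single points give a reaction energy in electronic energy between the minima at the two ends of the path at ωB97M-V/def2-TZVP//B3LYP-D3(BJ)/def2-SVP in the gas phase that comes to 50.9 kcal/mol.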